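`O=c1o[cH:3][cH:6][c:4](C(F)(F)F)[cH:9]1.FC(F)(F)[C:5]#[CH:1]>>O=C1O[C@H:3]2[CH:6]=[C:4](C(F)(F)F)[C@@H:9]1[CH:1]=[C:5]2C(F)(F)F`

`O=c1o[cH:3][cH:6][c:4](C(F)(F)F)[cH:9]1.CO[C:5]#[CH:1]>>CO[C:5]1=[CH:1][C@@H:9]2C(=O)O[C@H:3]1[CH:6]=[C:4]2C(F)(F)F`

As drawn, from left to right, either reaction is a Diels-Alder reaction of a 2-pyrone with an alkyne.

The single change between the two structures sits on the alkyne: the trifluoromethyl member carries a trifluoromethyl group on C5, and the methoxy member carries a methoxy group there, joined through its oxygen. The rest of both drawings is identical. The pyrone is a six-membered ring made of the ring oxygen, the carbonyl carbon and the four carbons C3, C6, C4 and C9. C3 stands next to the ring oxygen, C9 stands next to the carbonyl carbon, and C4 bears a trifluoromethyl group of its own in both members. The alkyne is terminal, with a hydrogen on C1.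

Two bonds form, C9-C1 and C3-C5, and none breaks as drawn. C3 and C9 are the ends of the diene, and each takes one alkyne carbon. Inside the old ring, C6-C3 drops to a single bond, C9-C4 drops to a single bond, and C4-C6 rises to a double bond. The triple bond C1-C5 becomes a double bond.

The varied group stands directly on a reacting atom: C5 gains the new bond to C3. The trifluoromethyl group on C4 stands next to C9, a reacting atom.

Each product is a bridged bicyclic lactone. C3 and C9 are now linked by three two-atom bridges: the ring oxygen with the carbonyl carbon, C6 with C4, and C1 with C5.

Both levels are asked on one set of geometries, optimised at B3LYP-D3(BJ)/def2-SVP; the numbers compared are electronic energies in the gas phase; either member's barrier starts from the separated molecules; at 1.0 kcal/mol or less a gap counts as too close to call.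

At B3LYP/def2-SVP one finds a barrier of 22.9 kcal/mol for the trifluoromethyl member and of 24.5 kcal/mol for the methoxy member: the trifluoromethyl member has the lower one, by 1.6 kcal/mol.

For the trifluoromethyl member the barrier at B3LYP-D3(BJ)/def2-SVP is 14.2 kcal/mol, for the methoxy member it is 16.6 kcal/mol; the gap is 2.4 kcal/mol, and the lower barrier is the trifluoromethyl member's.

Between B3LYP/def2-SVP and B3LYP-D3(BJ)/def2-SVP the two barriers move by -8.7 kcal/mol (the trifluoromethyl member) and -7.9 kcal/mol (the methoxy member); taken as the methoxy member's barrier less the trifluoromethyl member's, the gap is +1.6 kcal/mol at B3LYP/def2-SVP and +2.4 kcal/mol at B3LYP-D3(BJ)/def2-SVP, a move of 0.8 kcal/mol.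

Over 533 counted pairs, made of 315 reactions of this class, a gap moves by 0.9 kcal/mol in the median where a barrier moves by 9.3 kcal/mol (sizes alone), and by 2.0 kcal/mol or less in eight pairs of ten; among the 329 pairs with a called gap at B3LYP/def2-SVP the order is the same at B3LYP-D3(BJ)/def2-SVP for 238, the other way round for 6 and too close to call for 85; the count holds this pair too.

If a further pair of this class is in question, the gap at B3LYP-D3(BJ)/def2-SVP is estimated as the gap at B3LYP/def2-SVP, plus or minus 2.0 kcal/mol in eight cases of ten; the barriers themselves move at least twice as far: 9.3 kcal/mol in the median against 0.9 kcal/mol; these numbers leave aside how near either level comes to the truth.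

The gap of this pair moves by 0.8 kcal/mol, which lies within the 2.0 kcal/mol of eight in ten; the order of the two holds, with the trifluoromethyl member the lower at B3LYP/def2-SVP as at B3LYP-D3(BJ)/def2-SVP.

How often such an estimate holds was counted on some computed cases of the class; for further cases it may hold less often.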